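Both reactions start from the same four-membered ring: one oxygen, three carbons, two methyl groups on one of the carbons, a double bond between two others. I write out the trifluoroacetyl member: `C[C:5]1(C)[O:9][CH:6]=[C:3]1C(=O)C(F)(F)F>>C[C:5](C)=[C:3](C(=O)C(F)(F)F)[CH:6]=[O:9]`. Now the 4-methoxyphenyl member: `COc1ccc([C:3]2=[CH:6][O:9][C:5]2(C)C)cc1>>COc1ccc([C:3]([CH:6]=[O:9])=[C:5](C)C)cc1`. Both are drawn the same way. O9-C5 breaks. C3-C5 rises to a double bond. O9-C6 rises to a double bond. C6-C3 drops to a single bond. The ring is open at the end.

One thing differs: the group on C3. C3 is bonded to C5, and C5 is the carbon that parts from O9. So the change sits next to an atom losing a bond, and on an atom whose own ring bonds change.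

I set down my questions. How high is each barrier? Where does each transition state sit on the path? What charge stands at each end of the breaking bond? Where does each step end?

Barriers come now. Unless something else is named, an energy here is an electronic energy at ωB97M-V/def2-TZVP on geometries from B3LYP-D3(BJ)/def2-SVP in the gas phase, and a barrier is counted from the reactant at its lowest located minimum. In the calculation, from the trifluoroacetyl member to the 4-methoxyphenyl member the barrier in electronic energy above the reactant at its lowest located minimum at ωB97M-V/def2-TZVP//B3LYP-D3(BJ)/def2-SVP in the gas phase goes up by 6.2 kcal/mol, from 22.4 kcal/mol to 28.6 kcal/mol.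

Next, the transition states. By bond order is meant the Wiberg bond order in the IAO basis, by charge the IAO charge, at B3LYP-D3(BJ)/def2-SVP. Where does each one sit? The transition state of the trifluoroacetyl member is late, and the transition state of the 4-methoxyphenyl member is central.

I take the breaking bond O9-C5, end by end. The oxygen end comes up now. As computed, the charge on O9 at the transition state of the 4-methoxyphenyl member, -0.46 e, is more negative than that at the transition state of the trifluoroacetyl member, -0.43 e. Then the carbon end, the neighbour of the changed position. Here the charge on C5 at the transition state of the trifluoroacetyl member, 0.32 e, is more positive than that at the transition state of the 4-methoxyphenyl member, 0.26 e.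

I move to the far end of the path, the open-chain products. As computed, the reaction energy in electronic energy between the reactant and the product, each at its lowest located minimum at ωB97M-V/def2-TZVP//B3LYP-D3(BJ)/def2-SVP in the gas phase for the 4-methoxyphenyl member, -17.1 kcal/mol, is lower than that for the trifluoroacetyl member, -10.4 kcal/mol.

Then the barrier once again, from the geometry calculation. There the barrier in electronic energy above the reactant at its lowest located minimum at B3LYP-D3(BJ)/def2-SVP in the gas phase for the 4-methoxyphenyl member, 24.9 kcal/mol, is higher than that for the trifluoroacetyl member, 18.9 kcal/mol.

Does the barrier go with the charge on C5 in this pair?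

In this pair the lower barrier in electronic energy above the reactant at its lowest located minimum at ωB97M-V/def2-TZVP//B3LYP-D3(BJ)/def2-SVP in the gas phase goes with the more positive charge on C5 at the transition state.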